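Start with what sits on the reacting atoms. In the diene `C[C:7](=[CH2:1])[C:6](F)=[CH2:2]`, C6 carries a fluorine and C7 carries a methyl group, while the two ends, C1 and C2, are plain methylene carbons. In the aldehyde `COC(OC)[CH:5]=[O:4]`, C5 carries a dimethoxymethyl group and is double-bonded to O4. The product drawn is `COC(OC)[C@@H:5]1[CH2:2][C:6](F)=[C:7](C)[CH2:1][O:4]1`. Comparing the two sides, C2-C5 forms and C1-O4 forms, so a ring of six atoms closes. C6-C7 rises to a double bond, while C2-C6, C7-C1 and C5-O4 each drop to a single bond. The transition state treated here is endo, with the dimethoxymethyl group as the reference group.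

The step drawn here, read from left to right, is a hetero-Diels-Alder reaction of a diene with a heterodienophile.

How high is the barrier of this step? And when a chemist quotes one number for it, what kind of energy is that number, and from which method?

Here the level is ωB97M-V/def2-TZVP//B3LYP-D3(BJ)/def2-SVP in the gas phase, energies are told in electronic energy and a barrier is measured from the separated molecules, save where something else is named.

On that footing, the calculation finds a 20.9 kcal/mol barrier at ωB97M-V/def2-TZVP//B3LYP-D3(BJ)/def2-SVP in the gas phase, in electronic energy, above the separated molecules. Next comes a 22.6 kcal/mol barrier at ωB97M-V/def2-TZVP//B3LYP-D3(BJ)/def2-SVP in the gas phase, in electronic energy with zero-point energy, above the separated molecules. The enthalpy figure is a 21.9 kcal/mol barrier at ωB97M-V/def2-TZVP//B3LYP-D3(BJ)/def2-SVP in the gas phase, in enthalpy, above the separated molecules. The free-energy figure is a 35.7 kcal/mol barrier at ωB97M-V/def2-TZVP//B3LYP-D3(BJ)/def2-SVP in the gas phase, in free energy (harmonic, 1 atm), above the separated molecules. For the geometry's own level, the barrier, counted from the separated molecules, rises by 14.8 kcal/mol when free energy (harmonic, 1 atm) takes the place of electronic energy at B3LYP-D3(BJ)/def2-SVP in the gas phase. With the low modes treated differently, the figure is a 36.5 kcal/mol barrier at ωB97M-V/def2-TZVP//B3LYP-D3(BJ)/def2-SVP in the gas phase, in free energy (low modes after Grimme, 1 atm), above the separated molecules.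

The standard state of a free energy for dissolved molecules is the fixed reference concentration at which each molecule is counted. Quoted on that basis, the harmonic free energy comes out as a 33.8 kcal/mol barrier at ωB97M-V/def2-TZVP//B3LYP-D3(BJ)/def2-SVP in the gas phase, in free energy (harmonic, 1 M), above the separated molecules. The low-mode treatment on the same basis comes out as a 34.6 kcal/mol barrier at ωB97M-V/def2-TZVP//B3LYP-D3(BJ)/def2-SVP in the gas phase, in free energy (low modes after Grimme, 1 M), above the separated molecules.

Now keep the structures and change only the method. Level after level on the same structures (the saddle point and the minima on both sides, from B3LYP-D3(BJ)/def2-SVP), the barrier in electronic energy above the separated molecules in the gas phase reads 15.0 kcal/mol at B3LYP-D3(BJ)/def2-SVP, 19.5 kcal/mol at B3LYP-D3(BJ)/def2-TZVP, 17.7 kcal/mol at M06-2X/6-31G(d), 16.2 kcal/mol at PBE0-D3(BJ)/def2-TZVP and 20.9 kcal/mol at ωB97M-V/def2-TZVP. Against the geometry's own level, going from B3LYP-D3(BJ)/def2-SVP to B3LYP-D3(BJ)/def2-TZVP//B3LYP-D3(BJ)/def2-SVP, in electronic energy in the gas phase, raises the barrier, counted from the separated molecules, by 4.5 kcal/mol. Likewise, going from B3LYP-D3(BJ)/def2-SVP to M06-2X/6-31G(d)//B3LYP-D3(BJ)/def2-SVP, in electronic energy in the gas phase, raises the barrier, counted from the separated molecules, by 2.7 kcal/mol. In the same comparison, going from B3LYP-D3(BJ)/def2-SVP to PBE0-D3(BJ)/def2-TZVP//B3LYP-D3(BJ)/def2-SVP, in electronic energy in the gas phase, raises the barrier, counted from the separated molecules, by 1.2 kcal/mol.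

Where does the step lead? The step has a reaction energy of -28.2 kcal/mol at B3LYP-D3(BJ)/def2-SVP in the gas phase, in electronic energy, between the minima at the two ends of the path. It also has a reaction energy of -29.3 kcal/mol at ωB97M-V/def2-TZVP//B3LYP-D3(BJ)/def2-SVP in the gas phase, in electronic energy, between the minima at the two ends of the path.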